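The ketene `C[C:5](=[C:3]=O)C(C)C` carries a methyl group and an isopropyl group on C5, and the neighbouring carbon C3 bears the oxygen. The aldehyde `[O:1]=[CH:9]CC(F)F` has a hydrogen and a difluoroethyl chain on C9, and O1 is its carbonyl oxygen. The product `CC(C)[C@@:5]1(C)[C:3](=O)[O:1][C@H:9]1CC(F)F` has a four-membered ring. C5-C9 and C3-O1 are the new bonds, C5-C3 drops to a single bond, and C9-O1 drops to a single bond.

How high is the saddle point that separates these two molecules from that ring? And when a chemist quotes "the barrier", which number is meant, given that one saddle point can be quoted in several kinds of energy and at several levels?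

As the starting convention, the level is ωB97M-V/def2-TZVP//B3LYP-D3(BJ)/def2-SVP in the gas phase and the energies are given in electronic energy, unless something else is named; a barrier is counted from the separated molecules. On that footing the reaction faces a 26.3 kcal/mol barrier in electronic energy above the separated molecules at ωB97M-V/def2-TZVP//B3LYP-D3(BJ)/def2-SVP in the gas phase.

Zero-point energy is the vibrational energy that a molecule keeps even at absolute zero. With it included, the calculation arrives at a 27.8 kcal/mol barrier in electronic energy with zero-point energy above the separated molecules at ωB97M-V/def2-TZVP//B3LYP-D3(BJ)/def2-SVP in the gas phase. Next along the line stands a 27.0 kcal/mol barrier in enthalpy above the separated molecules at ωB97M-V/def2-TZVP//B3LYP-D3(BJ)/def2-SVP in the gas phase. Then comes a 41.8 kcal/mol barrier in free energy (harmonic, 1 atm) above the separated molecules at ωB97M-V/def2-TZVP//B3LYP-D3(BJ)/def2-SVP in the gas phase. A different treatment of the low vibrations brings a 42.1 kcal/mol barrier in free energy (low modes after Grimme, 1 atm) above the separated molecules at ωB97M-V/def2-TZVP//B3LYP-D3(BJ)/def2-SVP in the gas phase. With the other standard state, the two figures become a 39.9 kcal/mol barrier in free energy (harmonic, 1 M) above the separated molecules at ωB97M-V/def2-TZVP//B3LYP-D3(BJ)/def2-SVP in the gas phase and a 40.3 kcal/mol barrier in free energy (low modes after Grimme, 1 M) above the separated molecules at ωB97M-V/def2-TZVP//B3LYP-D3(BJ)/def2-SVP in the gas phase.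

Now the structures stay exactly as they are, and only the method used for the energy changes. With the saddle point and the minima on both sides kept as optimised at B3LYP-D3(BJ)/def2-SVP, the barrier in electronic energy above the separated molecules in the gas phase comes to 21.8 kcal/mol at B3LYP-D3(BJ)/def2-SVP, 27.9 kcal/mol at M06-2X/def2-TZVP, 23.2 kcal/mol at PBE0-D3(BJ)/def2-TZVP, 25.3 kcal/mol at ωB97X-D/def2-SVP and 26.3 kcal/mol at ωB97M-V/def2-TZVP. Set against the method that produced the geometries, in electronic energy in the gas phase, the change from B3LYP-D3(BJ)/def2-SVP to PBE0-D3(BJ)/def2-TZVP//B3LYP-D3(BJ)/def2-SVP raises the barrier, counted from the separated molecules, by 1.4 kcal/mol. Likewise, in electronic energy in the gas phase, the change from B3LYP-D3(BJ)/def2-SVP to ωB97X-D/def2-SVP//B3LYP-D3(BJ)/def2-SVP raises the barrier, counted from the separated molecules, by 3.4 kcal/mol. And for the last comparison, in electronic energy in the gas phase, the change from B3LYP-D3(BJ)/def2-SVP to M06-2X/def2-TZVP//B3LYP-D3(BJ)/def2-SVP raises the barrier, counted from the separated molecules, by 6.1 kcal/mol.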